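`[H]/N=[CH:7]\[C@@H:9]1C[C-:6](C)[O+:5]=[N:1]1`

Student: In this rearrangement the imine carbon seems to hop across the ring. How do I follow that hop along the path?

Tutor: Begin with the ring of four atoms in which the bonds form and break. Only two of the changing bonds form or break, and both involve C7, the carbon of the side-chain imine group. In the reactant `[H]/N=[CH:7]\[C@@H:9]1C[C-:6](C)[O+:5]=[N:1]1` C7 hangs on C9, a ring carbon that also carries a hydrogen and is bonded to N1. Across one methylene group from C9 sits C6, which bears the methyl group, carries the formal negative charge and is bonded to O5, the oxygen with the formal positive charge. In the product `[H]/N=[CH:7]\[C:6]1(C)C[CH:9]=[N:1][O:5]1` the imine group stands on C6 and the formal charges are gone. So C6-C7 forms and C7-C9 breaks, and C9-N1 rises to a double bond while N1-O5 drops to a single bond. The ring of five atoms stays closed throughout; the side chain is what travels.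

That leaves several things open. How high is the barrier? Where on the path does the transition state lie? How long are the old and the new bond to C7 there, and what do they look like once the change is close to complete?

Two conventions come in ahead of the numbers. On energies, barriers are counted from the minimum at the reactant end of the path; unless something else is named they are given in electronic energy, in the gas phase, at B3LYP-D3(BJ)/def2-SVP. On bonding, the bond orders are of Wiberg's kind, in the IAO basis.

Now walk from the reactant end and keep your eye on C7 and its two partners, C9 and C6. The top of the profile is the place to stop and look at both distances. There the calculation finds that 37% into the stretch of the path in which the bonds change, the electronic energy at B3LYP-D3(BJ)/def2-SVP in the gas phase stands at 20.3 kcal/mol above the minimum at the reactant end of the path; C6-C7 is 2.16 Å long (bond order 0.36), C7-C9 is 1.85 Å long (0.59). As for how that position is to be judged, judged by how far the bond changes have come, the transition state is early.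

The height of that point is the barrier itself, and the calculation gives a barrier of 20.3 kcal/mol in electronic energy above the minimum at the reactant end of the path at B3LYP-D3(BJ)/def2-SVP in the gas phase. On the same geometries a second method gives a barrier of 19.1 kcal/mol in electronic energy above the minimum at the reactant end of the path at ωB97M-V/def2-TZVP//B3LYP-D3(BJ)/def2-SVP in the gas phase.

You may ask whether the path pauses anywhere between the two ends. According to the calculation, the path has a single stage.

You may also ask where each bond to C7 passes the midpoint of its change. For the new bond, C6-C7 reaches half of its change at 45% of the stretch of the path in which the bonds change. For the old one, C7-C9 reaches half of its change at 43% of that stretch.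

Beyond the top, look again at the same three atoms, this time close to the product end, and read off what the two contacts of C7 have become and where the energy stands. In the calculation, 98% into the stretch of the path in which the bonds change, the electronic energy at B3LYP-D3(BJ)/def2-SVP in the gas phase stands at -22.1 kcal/mol above the minimum at the reactant end of the path; C6-C7 is 1.65 Å long (bond order 0.89), C7-C9 is 2.47 Å long (0.04).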